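`[BH3-:9][NH3+:5].COC[C:2](c1ccc(F)cc1)=[O:3]>>[BH2:9][NH2:5].COC[C@@H:2](c1ccc(F)cc1)[OH:3]`

`[BH3-:9][NH3+:5].COC[C:2](c1cc(F)cc(F)c1)=[O:3]>>[BH2:9][NH2:5].COC[C@H:2](c1cc(F)cc(F)c1)[OH:3]`

The pair shown is made of two reactions of a single class: from left to right as drawn, a transfer of two hydrogens from an amine borane to a carbonyl group each time.

Both the 4-fluorophenyl member and the 3,5-difluorophenyl member start from the same amine borane and end with the same boron-nitrogen molecule. On the left-hand side, this amine borane has B9 joined to N5, with H9 among the hydrogens on boron and H5 among the hydrogens on nitrogen. It carries a formal minus charge on B9 and a formal plus charge on N5. Beside it stands a ketone: C2 is double-bonded to O3 and carries a methoxymethyl group and a phenyl ring. On the right-hand side stand two neutral molecules. One has two hydrogens on B9, two on N5 and no formal charges. The other is an alcohol, with the former H9 on C2 and the former H5 on O3. Two bonds are new on the right, H9-C2 and H5-O3. Two are gone, B9-H9 and H5-N5. C2-O3 drops to a single bond. The one group that is changed is the phenyl ring on C2. In the 4-fluorophenyl member it has one fluorine, on the para carbon. In the 3,5-difluorophenyl member it has two fluorines, on the two meta carbons. On both sides of each reaction the ring is bonded directly to C2, an atom whose bonds change, and its fluorines stand further off.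

For both members the reaction energy is taken between the separate, relaxed molecules of the two sides, right-hand side less left-hand side; neither the kind of energy nor the medium changes: each number is an electronic reaction energy in the gas phase; structures are not part of the comparison: reactants and products are those optimised at B3LYP-D3(BJ)/def2-SVP for both levels; a difference of 1.0 kcal/mol or less is too close to call; above that, the lower reaction energy is the more negative or less positive one.

The reaction energies at M06-2X/def2-TZVP are -23.0 kcal/mol (the 4-fluorophenyl member) and -25.3 kcal/mol (the 3,5-difluorophenyl member), so that the 3,5-difluorophenyl member lies 2.3 kcal/mol lower.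

The 4-fluorophenyl member's reaction energy at ωB97M-V/def2-TZVP amounts to -20.8 kcal/mol, the 3,5-difluorophenyl member's to -23.2 kcal/mol, so that the 3,5-difluorophenyl member lies 2.4 kcal/mol lower.

On paper, the 3,5-difluorophenyl member's reaction forwards and the 4-fluorophenyl member's backwards add up to an exchange, whose energy is the 3,5-difluorophenyl member's reaction energy less the 4-fluorophenyl member's.

As the level changes, the 4-fluorophenyl member's reaction energy shifts by +2.2 kcal/mol, the 3,5-difluorophenyl member's by +2.1 kcal/mol; with its sign, the difference is -2.3 kcal/mol before and -2.4 kcal/mol after the change, 0.1 kcal/mol apart.

From 249 reactions of this class 271 pairs were formed and counted: a pair's difference changes by a median of 0.1 kcal/mol, against 2.3 kcal/mol for a reaction energy alone, both as sizes; in eight pairs out of ten the change is 0.3 kcal/mol or less; for the 196 pairs that can be ranked at M06-2X/def2-TZVP, the ranking at ωB97M-V/def2-TZVP is the same in 191, reversed in none and too close to call in 5; this pair was itself counted.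

On a further pair from this class, carry the difference at M06-2X/def2-TZVP over unchanged; eight times out of ten the difference at ωB97M-V/def2-TZVP lies within 0.3 kcal/mol of that; of the 196 ranked pairs the ranking survives in 191; single reaction energies are shifted at least twice as much, 2.3 kcal/mol against 0.1 kcal/mol in the median; whether either level is right in itself, these counts do not say.

This pair's own difference changes by 0.1 kcal/mol between the two settings, within the rule's 0.3 kcal/mol; at M06-2X/def2-TZVP as at ωB97M-V/def2-TZVP, the lower reaction energy belongs to the 3,5-difluorophenyl member.

How often such an estimate holds was counted on some computed cases of the class; for further cases it may hold less often.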